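I read a computed path the way I read a scheme, so I start at the reactant end, with every bond still as drawn on the left: `C1COC(C[CH:7]=[O+:3][BH3-:6])O1>>C1COC(C[CH2:7][O:3][BH2:6])O1`. On that left side there is a five-membered ring made of two oxygens and three carbons. The ring carbon between the two oxygens carries a methylene group, and that methylene group is joined to C7. C7 bears one hydrogen and is double-bonded to O3, which carries a formal positive charge. O3 is bonded to B6, which carries a formal negative charge and holds three hydrogens. One of those three is H6.

Now the right side. The former H6 sits on C7, so H6-C7 forms and B6-H6 breaks. C7 holds two hydrogens there, the former H6 and the one it had, and it is still joined to the methylene group. C7-O3 drops to a single bond. O3 is bonded to B6 on both sides of the arrow, B6 keeps two hydrogens, and the formal charges are gone. The ring and the methylene group look the same on both sides. The one atom that changes partners is H6.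

The step drawn here, read from left to right, is a hydride shift from boron to carbon in the Lewis adduct of a borane and a carbonyl compound.

Two conventions come next. The level is B3LYP-D3(BJ)/def2-SVP in the gas phase and the energies are given in electronic energy, unless something else is named; a barrier is counted from the minimum at the reactant end of the path. Bond orders are Wiberg bond orders in the IAO basis.

The path has a single stage. The drawing tells me which atoms are involved, and it leaves the energy cost and the position of the saddle point open.

Where does the transition state lie? The transition state lies at 1% of the stretch of the path in which the bonds change.

How high is the climb? The calculation puts it at a barrier in electronic energy above the minimum at the reactant end of the path at B3LYP-D3(BJ)/def2-SVP in the gas phase that comes to 15.1 kcal/mol. Right beside it stands a barrier in electronic energy above the minimum at the reactant end of the path at ωB97M-V/def2-TZVP//B3LYP-D3(BJ)/def2-SVP in the gas phase that comes to 13.4 kcal/mol.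

How far have the bond changes come at the transition state? Judged by how far the bond changes have come at the transition state, 6% on average (under 40% early, over 60% late), the transition state is early; the per cent of the stretch says where it lies on the way, which is another measure.

Now take H6 and its distances to C7 and B6: at 1% of the stretch of the path in which the bonds change the electronic energy at B3LYP-D3(BJ)/def2-SVP in the gas phase is 15.1 kcal/mol above the minimum at the reactant end of the path, with H6-C7 at 2.11 Å (bond order 0.06), B6-H6 at 1.24 Å (0.88).

Then take the same three atoms again: at 100% of that stretch the energy is -14.3 kcal/mol, with H6-C7 at 1.12 Å (bond order 0.88), B6-H6 at 2.03 Å (0.04).

At 100% of that stretch the path is not yet at its end: the energy there lies 23.9 kcal/mol above the minimum at the product end of the path. The step comes out with a reaction energy of -38.2 kcal/mol in electronic energy between the minima at the two ends of the path at B3LYP-D3(BJ)/def2-SVP in the gas phase.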